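`COC(OC)[C:3]1=[CH:5][C@H:1](C)[S:9](=O)(=O)[CH2:8]1`

In the ring of the reactant, a methyl group sits on C1, one of the two carbons bonded to S9. The other such carbon, C8, is a methylene next to C3, and C3 bears a dimethoxymethyl group and a double bond to C5. The ring is five-membered. The step as drawn is `COC(OC)[C:3]1=[CH:5][C@H:1](C)[S:9](=O)(=O)[CH2:8]1>>COC(OC)[C:3](/[CH:5]=[CH:1]/C)=[CH2:8].O=[S:9]=O`.

The step drawn here, read from left to right, is a cheletropic loss of sulfur dioxide from a 3-sulfolene to a diene.

Read from the drawing, C1-S9 and C8-S9 both break, and S9 leaves with its two oxygens as sulfur dioxide. In the carbon chain that remains, C1-C5 rises to a double bond, C3-C8 rises to a double bond and C5-C3 drops to a single bond.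

From the structures one would expect the barrier to come from two bonds to sulfur loosening in concert while the carbon framework flattens. The stability of sulfur dioxide as a leaving fragment should help, and the methyl group on C1 should trim the cost against an unsubstituted case. The forecaster expected an uphill electronic reaction energy because two sigma bonds would be traded for one new pi bond and the relaxation of sulfur dioxide, with conjugation gained in the diene.

For the energies that answer these questions, what follows is electronic energy at ωB97M-V/def2-TZVP on geometries from B3LYP-D3(BJ)/def2-SVP in the gas phase wherever nothing else is named, with each barrier counted from the reactant at its lowest located minimum. The calculation finds a 32.4 kcal/mol barrier in electronic energy above the reactant at its lowest located minimum at ωB97M-V/def2-TZVP//B3LYP-D3(BJ)/def2-SVP in the gas phase. The blind forecast of 33.0 kcal/mol for the barrier in electronic energy above the reactant at its lowest located minimum at ωB97M-V/def2-TZVP//B3LYP-D3(BJ)/def2-SVP in the gas phase was 0.6 kcal/mol too high, which counts as a hit.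

The same saddle point can be quoted in other kinds of energy. Zero-point energy is the vibrational energy that each structure retains in its lowest vibrational state. The first correction gives a 30.3 kcal/mol barrier in electronic energy with zero-point energy above the reactant at its lowest located minimum at ωB97M-V/def2-TZVP//B3LYP-D3(BJ)/def2-SVP in the gas phase. The thermal terms then bring a 30.8 kcal/mol barrier in enthalpy above the reactant at its lowest located minimum at ωB97M-V/def2-TZVP//B3LYP-D3(BJ)/def2-SVP in the gas phase. The next entry is a 29.0 kcal/mol barrier in free energy (harmonic, 1 atm) above the reactant at its lowest located minimum at ωB97M-V/def2-TZVP//B3LYP-D3(BJ)/def2-SVP in the gas phase. Treating the low modes separately, at the other standard state, brings a 29.4 kcal/mol barrier in free energy (low modes after Grimme, 1 M) above the reactant at its lowest located minimum at ωB97M-V/def2-TZVP//B3LYP-D3(BJ)/def2-SVP in the gas phase.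

The structures can also stay fixed while the method varies. On the geometries optimised at B3LYP-D3(BJ)/def2-SVP, the saddle point's and those of the minima on both sides, the barrier in electronic energy above the reactant at its lowest located minimum in the gas phase comes to 19.9 kcal/mol at B3LYP-D3(BJ)/def2-SVP, 23.5 kcal/mol at B3LYP-D3(BJ)/def2-TZVP, 26.6 kcal/mol at PBE0-D3(BJ)/def2-SVP, 30.4 kcal/mol at PBE0-D3(BJ)/def2-TZVP and 32.4 kcal/mol at ωB97M-V/def2-TZVP.

A continuum treatment comes last. Going from the gas phase to the SMD (solvation model based on density) continuum model of acetonitrile at B3LYP-D3(BJ)/def2-SVP, in electronic energy, moves the barrier, counted from the reactant at its lowest located minimum, by 0.7 kcal/mol, which counts as about the same.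

The step ends in the diene and sulfur dioxide. The two ends of the path carry a reaction energy of 12.9 kcal/mol in electronic energy between the minima at the two ends of the path at ωB97M-V/def2-TZVP//B3LYP-D3(BJ)/def2-SVP in the gas phase. The separate molecules come to a reaction energy of 19.7 kcal/mol in electronic energy between the separate, relaxed molecules of the two sides at ωB97M-V/def2-TZVP//B3LYP-D3(BJ)/def2-SVP in the gas phase. The blind forecast of 15.0 kcal/mol for the reaction energy in electronic energy between the separate, relaxed molecules of the two sides at ωB97M-V/def2-TZVP//B3LYP-D3(BJ)/def2-SVP in the gas phase was 4.7 kcal/mol too low.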